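Six reacting atoms make up the ring at the saddle point of this step, and the whole step as drawn is `Cl[C:7]1=[CH:1][CH:6]=[CH:9]CC1.CC[C:2]#[C:5]C(C)=O>>CC[C:2]1=[C:5](C(C)=O)[C@H:9]2CC[C@:7]1(Cl)[CH:1]=[CH:6]2`. Those six are C7, C1, C6 and C9 of `ClC1=CC=CCC1`, with C2 and C5 of `CCC#CC(C)=O`.

What can be read off the drawing alone? Chlorine stands on C7, the ethyl group on C2 and the acetyl group on C5. C7-C2 forms, and C9-C5 forms. C1-C6 rises to a double bond, C7-C1 drops to a single bond, and C6-C9 drops to a single bond. The triple bond C2-C5 of the alkyne stands as a double bond in the product. As drawn, from left to right, this step is a Diels-Alder reaction with an alkyne as the dienophile. Turning an acyl group about its bond to the alkyne carbon can give more than one saddle point, and only one of them is given here, so its barrier is not shown to be the lowest; in a check of twelve reactions of ester and ketone alkynes (b3lyp-d3bj with def2-svp, three starts each, one group turned) two or three were found, the next about as high as the lowest on ten.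

What has to be known before any barrier can be read? The level at which the structures were found, to begin with. The saddle point and the minima on both sides were optimised at B3LYP-D3(BJ)/def2-SVP in the gas phase, and each other level here is a single point on those geometries. What follows is electronic energy at B3LYP-D3(BJ)/def2-SVP in the gas phase, with each barrier counted from the separated molecules, wherever nothing else is named. Two questions stay open for this one saddle point. Which way does the barrier shift at each other level, and by how much?

Begin with the level that keeps the basis set of the geometry's own level: in the calculation, from B3LYP-D3(BJ)/def2-SVP to B3LYP/def2-SVP//B3LYP-D3(BJ)/def2-SVP the barrier, counted from the separated molecules, rises by 13.3 kcal/mol; both barriers are in electronic energy in the gas phase. A sceptic then asks about the basis set alone, and here from B3LYP-D3(BJ)/def2-SVP to B3LYP-D3(BJ)/def2-TZVP//B3LYP-D3(BJ)/def2-SVP the barrier, counted from the separated molecules, rises by 4.5 kcal/mol; both barriers are in electronic energy in the gas phase. Two levels remain, each with a functional of its own. Taking the one, from B3LYP-D3(BJ)/def2-SVP to M06-2X/def2-TZVP//B3LYP-D3(BJ)/def2-SVP the barrier, counted from the separated molecules, rises by 7.3 kcal/mol; both barriers are in electronic energy in the gas phase. For the remaining one, from B3LYP-D3(BJ)/def2-SVP to ωB97M-V/def2-TZVP//B3LYP-D3(BJ)/def2-SVP the barrier, counted from the separated molecules, rises by 7.1 kcal/mol; both barriers are in electronic energy in the gas phase.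

With the shifts known, what are the heights themselves? In the calculation, keeping the structures of the saddle point and of the minima on both sides as B3LYP-D3(BJ)/def2-SVP gave them, the barrier in electronic energy above the separated molecules in the gas phase is 12.4 kcal/mol at B3LYP-D3(BJ)/def2-SVP, 25.7 kcal/mol at B3LYP/def2-SVP, 16.9 kcal/mol at B3LYP-D3(BJ)/def2-TZVP, 19.7 kcal/mol at M06-2X/def2-TZVP and 19.5 kcal/mol at ωB97M-V/def2-TZVP.

The barrier is one end of the matter, and the energy between the two sides is the other. How does that energy stand at each level? The geometry's own level gives a reaction energy that comes to -51.8 kcal/mol in electronic energy between the separate, relaxed molecules of the two sides at B3LYP-D3(BJ)/def2-SVP in the gas phase. Beside it stands a reaction energy that comes to -38.2 kcal/mol in electronic energy between the separate, relaxed molecules of the two sides at B3LYP/def2-SVP//B3LYP-D3(BJ)/def2-SVP in the gas phase. The change of basis set brings a reaction energy that comes to -42.2 kcal/mol in electronic energy between the separate, relaxed molecules of the two sides at B3LYP-D3(BJ)/def2-TZVP//B3LYP-D3(BJ)/def2-SVP in the gas phase. For the two remaining levels the calculation has a reaction energy that comes to -46.0 kcal/mol in electronic energy between the separate, relaxed molecules of the two sides at M06-2X/def2-TZVP//B3LYP-D3(BJ)/def2-SVP in the gas phase, and then a reaction energy that comes to -50.9 kcal/mol in electronic energy between the separate, relaxed molecules of the two sides at ωB97M-V/def2-TZVP//B3LYP-D3(BJ)/def2-SVP in the gas phase.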